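`c1csc(/[CH:1]=[CH:3]/[CH:9]=[CH2:5])c1.CO/[CH:7]=[CH:8]/C#N`

C5-C7 and C1-C8 are the two bonds that have to be made in this step: `c1csc(/[CH:1]=[CH:3]/[CH:9]=[CH2:5])c1.CO/[CH:7]=[CH:8]/C#N>>CO[C@H:7]1[CH2:5][CH:9]=[CH:3][C@@H:1](c2cccs2)[C@@H:8]1C#N`. In the same step C5-C9 drops to a single bond, C3-C1 drops to a single bond, C7-C8 drops to a single bond, and C9-C3 rises to a double bond. The diene `[CH2:5]=[CH:9]/[CH:3]=[CH:1]/c1cccs1` supplies C1, C3, C9 and C5: C1 bears the thiophene ring and C5 is the methylene end. The dienophile `CO/[CH:7]=[CH:8]/C#N` supplies C7, which bears the methoxy group, and C8, which bears the cyano group. C5 is joined to C7 and C1 to C8, so a six-membered ring closes. In the product `CO[C@H:7]1[CH2:5][CH:9]=[CH:3][C@@H:1](c2cccs2)[C@@H:8]1C#N` that ring holds C1, C3, C9, C5, C7 and C8, with C8 between C1 and C7. The step drawn here, read from left to right, is a Diels-Alder reaction. At the transition state the reacting atoms form a ring of six atoms, and its shape is exo, with the cyano group as the reference group.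

Which number is the barrier of this saddle point? From which starting point is it counted? How far does it move when the geometries stay and the level of theory changes? And where does the step lead?

Unless something else is named, barriers are counted from the separated molecules and given in electronic energy, in the gas phase, at ωB97M-V/def2-TZVP//B3LYP-D3(BJ)/def2-SVP. The calculation arrives at a barrier that comes to 23.7 kcal/mol above the separated molecules, in electronic energy at ωB97M-V/def2-TZVP//B3LYP-D3(BJ)/def2-SVP in the gas phase. The same saddle point also carries a barrier that comes to 28.8 kcal/mol above the complex of the two partners, in electronic energy at ωB97M-V/def2-TZVP//B3LYP-D3(BJ)/def2-SVP in the gas phase. How far apart do the two zeros lie? In the calculation, counted from the complex of the two partners the barrier in electronic energy at B3LYP-D3(BJ)/def2-SVP in the gas phase is 6.7 kcal/mol higher than counted from the separated molecules. Keep basis-set superposition in mind: with a double-zeta basis, partners that sit close use each other's basis functions, so the complex and the saddle point both come out a few kcal/mol too low relative to the separated molecules.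

The next question concerns the level of theory, while the structures stay untouched. With the saddle point and the minima on both sides kept as optimised at B3LYP-D3(BJ)/def2-SVP, the barrier in electronic energy above the separated molecules in the gas phase comes to 16.8 kcal/mol at B3LYP-D3(BJ)/def2-SVP, 23.1 kcal/mol at M06-2X/def2-TZVP, 17.4 kcal/mol at PBE0-D3(BJ)/def2-TZVP, 21.8 kcal/mol at ωB97X-D/6-311+G(d,p) and 23.7 kcal/mol at ωB97M-V/def2-TZVP. Each of these values can then be read against the level of the geometries. Set against B3LYP-D3(BJ)/def2-SVP, M06-2X/def2-TZVP//B3LYP-D3(BJ)/def2-SVP raises the barrier, counted from the separated molecules, by 6.3 kcal/mol; both barriers are in electronic energy in the gas phase. Next in the comparison, set against B3LYP-D3(BJ)/def2-SVP, ωB97X-D/6-311+G(d,p)//B3LYP-D3(BJ)/def2-SVP raises the barrier, counted from the separated molecules, by 5.0 kcal/mol; both barriers are in electronic energy in the gas phase. In the same comparison, set against B3LYP-D3(BJ)/def2-SVP, PBE0-D3(BJ)/def2-TZVP//B3LYP-D3(BJ)/def2-SVP moves the barrier, counted from the separated molecules, by 0.6 kcal/mol: the two values count as about the same; both barriers are in electronic energy in the gas phase.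

Beyond the saddle point the path reaches the product. The step has a -25.0 kcal/mol reaction energy between the minima at the two ends of the path, in electronic energy at ωB97M-V/def2-TZVP//B3LYP-D3(BJ)/def2-SVP in the gas phase. The same path carries a -17.4 kcal/mol reaction energy between the minima at the two ends of the path, in electronic energy at B3LYP-D3(BJ)/def2-SVP in the gas phase.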